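`C/[N:4]=[CH:5]/[CH:9]=[C:7](/c1ccco1)[O:8][SiH:6](C)C`

A dimethylsilyl group on O8, a methyl group on N4 and a furan ring on C7 are the groups at the reacting atoms in the drawn step `C/[N:4]=[CH:5]/[CH:9]=[C:7](/c1ccco1)[O:8][SiH:6](C)C>>C[N:4](/[CH:5]=[CH:9]\[C:7](c1ccco1)=[O:8])[SiH:6](C)C`. As drawn, from left to right, this step is a 1,5-shift of a silyl group from oxygen to nitrogen. The molecule on the left is an open chain running from N4 through C5, C9 and C7 to O8, and it combines an imine with a silyl enol ether. Its imine double bond joins N4 and C5, its carbon-carbon double bond joins C9 and C7, and a single bond joins C5 and C9. Across that carbon-carbon double bond, C5 and O8 stand cis. The molecule on the right is a ketone whose carbonyl carbon C7 bears the furan ring, and its nitrogen N4 is an enamine nitrogen bearing silicon. Across its C5-C9 double bond, N4 and C7 stand cis. The new bond on the product side is N4-Si6, and O8-Si6 is gone. C7-O8 rises to a double bond, and C5-C9 rises to a double bond. N4-C5 drops to a single bond, and C9-C7 drops to a single bond. Si6 carries one hydrogen and two methyl groups. A single level serves throughout, B3LYP-D3(BJ)/def2-SVP in the gas phase, for geometries and harmonic frequencies too; each reaction energy is the difference between the reactant and the product, each at its lowest located minimum: what the product side has, less what the reactant side has; throughout this class one molecule becomes another. For this step the calculation gives a reaction energy of 0.7 kcal/mol in electronic energy and of 1.1 kcal/mol with zero-point energy: its correction is +0.4 kcal/mol. With the count of molecules unchanged no vibration is won from free motion or lost to it; each vibration holds zero-point energy even at absolute zero, and the correction comes from how stiff the vibrations are on either side. Whatever the class, over 14,077 computed steps in which one molecule becomes another, the largest with 26 non-hydrogen atoms, around a median of 0.0 kcal/mol, four in five of the corrections lie from -0.9 kcal/mol to +1.8 kcal/mol; where no class is known, nothing is added to the electronic reaction energy; keep a margin of 1.8 kcal/mol. Within the class, over 66 counted steps, the correction has its median at +0.7 kcal/mol; +0.3 kcal/mol to +1.0 kcal/mol holds four of five; this step's own correction lies inside that range. For a further step of the class: add 0.7 kcal/mol to its electronic reaction energy to obtain the one with zero-point energy; margin 0.4 kcal/mol, as far as that range reaches from the median; it is the correction's spread that the margin measures: how accurate the reaction energy is at this level is another matter. On this step the coarser rule adds nothing: 0.7 kcal/mol against 1.1 kcal/mol computed, 0.4 kcal/mol apart, inside the coarser rule's margin of 1.8 kcal/mol. With the class's median instead, 0.7 kcal/mol plus 0.7 kcal/mol makes 1.4 kcal/mol, 0.3 kcal/mol away from the computed 1.1 kcal/mol, inside the class's margin of 0.4 kcal/mol; the nearer estimate is the class's.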